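The forecaster had the drawing and the list of bonds that change, and it had no energy, no distance and no charge from the calculation. A synthetic chemist looking at a new substrate starts from the same kind of sketch. Here is the step as drawn: `C[C@:2](Oc1ccccc1)([CH2:4][CH:7]=[CH2:5])[CH:3]=[CH2:6]>>C/[C:2](Oc1ccccc1)=[CH:3]\[CH2:6][CH2:5][CH:7]=[CH2:4]`. As drawn, from left to right, this step is a Cope rearrangement.

Read the left side first. C2 carries four groups: a methyl group, a phenoxy group, a vinyl group ending in C6, and the methylene C4, which leads through C7 to the terminal carbon C5. C4-C2 breaks and C5-C6 forms. The atoms C2, C3, C6, C5, C7 and C4 make up a ring of six at the transition state, and its shape is a chair. C7-C4 rises to a double bond, and so does C2-C3. C5-C7 drops to a single bond, and so does C3-C6. On the right side the oxygen is still on C2, which now has its double bond to C3, and a terminal double bond sits at the other end of the chain.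

The forecaster reasoned that the methyl and phenoxy groups on C2 would weaken C4-C2. It reasoned that the oxygen lone pair in particular should ease the stretching of that bond. The forecaster expected the barrier to sit below that of the unsubstituted parent diene. The forecaster pictured a loose saddle point with C4-C2 stretched and C5-C6 still long. The forecaster expected a downhill step because the new double bond at C2 would carry more substituents and the oxygen. It concluded that the transition state should be early.

Now to the calculation. Energies are given in enthalpy at ωB97M-V/def2-TZVP//B3LYP-D3(BJ)/def2-SVP in the gas phase and a barrier is counted from the reactant at its lowest located minimum, unless something else is named. For the step as a whole the calculation has a -3.4 kcal/mol reaction energy in enthalpy between the reactant and the product, each at its lowest located minimum at ωB97M-V/def2-TZVP//B3LYP-D3(BJ)/def2-SVP in the gas phase. What about the solvent? At B3LYP-D3(BJ)/def2-SVP, in electronic energy, the SMD (solvation model based on density) continuum model of toluene in place of the gas phase moves the barrier, counted from the reactant at its lowest located minimum, by 0.4 kcal/mol: the two values count as about the same. At B3LYP-D3(BJ)/def2-SVP, in electronic energy, the SMD (solvation model based on density) continuum model of acetonitrile in place of the gas phase moves the barrier, counted from the reactant at its lowest located minimum, by 0.3 kcal/mol: the two values count as about the same. Now the height of the climb itself. On the geometries optimised at B3LYP-D3(BJ)/def2-SVP, the saddle point's and those of the minima on both sides, the barrier in enthalpy above the reactant at its lowest located minimum in the gas phase comes to 29.1 kcal/mol at B3LYP-D3(BJ)/def2-SVP, 33.1 kcal/mol at M06-2X/6-311+G(d,p), 32.6 kcal/mol at M06-2X/6-31G(d), 30.1 kcal/mol at PBE0-D3(BJ)/def2-SVP and 35.5 kcal/mol at ωB97M-V/def2-TZVP. The blind forecast of 28.0 kcal/mol for the barrier in enthalpy above the reactant at its lowest located minimum at ωB97M-V/def2-TZVP//B3LYP-D3(BJ)/def2-SVP in the gas phase came out 7.5 kcal/mol too low.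

Then the geometry at the top of that climb, beginning with the new bond. The product has a C5-C6 distance of 1.55 Å at the product end of the path. The optimised saddle point has a C5-C6 distance of 2.13 Å at the transition state. The forecast of 2.35 Å for C5-C6 came out 0.22 Å too long.

Now the bond that is lost. The starting material has a C4-C2 distance of 1.56 Å at the reactant end of the path, and the saddle point has a C4-C2 distance of 2.09 Å at the transition state. The forecast of 2.20 Å for C4-C2 came out 0.11 Å too long, which counts as a hit.

How far have the bonds come at that point? By bond order is meant the Wiberg bond order in the IAO basis, by charge the IAO charge, at B3LYP-D3(BJ)/def2-SVP. The saddle point shows a bond order of 0.44 for C5-C6 at the transition state and a bond order of 0.45 for C4-C2. The arm through C7 carries a bond order of 1.43 for C7-C4 and a bond order of 1.46 for C5-C7. The arm through C3 carries a bond order of 1.35 for C2-C3 and a bond order of 1.47 for C3-C6. Along the path the bonds change in one stage. C5-C6 has made 45% of its change in bond order at the transition state, and C4-C2 has made 52% of its change in bond order. On average the two forming and breaking bonds stand at 48% of their change in bond order. The blind forecast that the transition state would be early does not hold: the transition state is central.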